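The drawn structures already settle where the comparison must look. In `[CH2:2]=[N+:1]1CCC(=O)[N-:6]1` the methylene carbon C2 is doubly bonded to the ring nitrogen N1, and the neighbouring ring nitrogen N6 carries the negative charge and stands next to the carbonyl group. The alkyne partner is `[CH:3]#[C:7]C(C)(C)C` in one member and `[CH:3]#[C:7]B(OC)OC` in the other. Its terminal carbon C3 bears hydrogen, and its internal carbon C7 bears the tert-butyl group or the dimethoxyboryl group. The reaction as drawn is `O=C1CC[N+:1](=[CH2:2])[N-:6]1.CC(C)(C)[C:7]#[CH:3]>>CC(C)(C)[C:7]1=[CH:3][N:6]2C(=O)CC[N:1]2[CH2:2]1`, in which C2-C7 and N6-C3 form. The group that varies therefore sits directly on an atom that gains a bond, and one atom away from the other new bond.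

The forecaster reasoned that N6 would be the electron-rich end of the ring molecule, and that it would seek an alkyne with low empty orbitals and an electrophilic C3. It reasoned that the boron atom would pull electron density out of the triple bond and place the larger acceptor coefficient on C3. The flat boryl group should also leave C7 open to C2. The forecaster thought that the tert-butyl group would be a mild donor, and it expected that group to resist the approach of C2 to C7. The forecaster expected the dimethoxyboryl member to have the lower barrier, with these influences adding up to the gap between the members.

Unless something else is named, an energy here is an electronic energy at ωB97M-V/def2-TZVP on geometries from B3LYP-D3(BJ)/def2-SVP in the gas phase and a barrier is counted from the separated molecules. The blind forecast that the dimethoxyboryl member would have the lower barrier holds: the barrier in electronic energy above the separated molecules at ωB97M-V/def2-TZVP//B3LYP-D3(BJ)/def2-SVP in the gas phase for the tert-butyl member, 11.3 kcal/mol, is higher than that for the dimethoxyboryl member, 6.5 kcal/mol. The blind forecast of 5.0 kcal/mol for the gap by which the dimethoxyboryl member would lie below the other, both barriers taken in electronic energy above the separated molecules at ωB97M-V/def2-TZVP//B3LYP-D3(BJ)/def2-SVP in the gas phase, came out 0.2 kcal/mol too large, which counts as a hit. In the calculation, the barrier in electronic energy above the separated molecules at ωB97M-V/def2-TZVP//B3LYP-D3(BJ)/def2-SVP in the gas phase of the dimethoxyboryl member lies 4.8 kcal/mol below that of the tert-butyl member. With the energies of the geometry optimisation, the barrier in electronic energy above the separated molecules at B3LYP-D3(BJ)/def2-SVP in the gas phase for the dimethoxyboryl member, 2.8 kcal/mol, is lower than that for the tert-butyl member, 7.2 kcal/mol.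

What do the two transition states look like? The group stands on C7. The bond to ask about next is C2-C7, and then N6-C3. The optimised structures have C2-C7 at 2.25 Å and N6-C3 at 2.22 Å at the transition state of the tert-butyl member, and the other member has C2-C7 at 2.27 Å and N6-C3 at 2.06 Å at the transition state of the dimethoxyboryl member. The bond orders are of Wiberg's kind, in the IAO basis, at B3LYP-D3(BJ)/def2-SVP. The two members are about the same in the C2-C7 distance and the mean share of their change in bond order that the two forming bonds have made, all at the transition state. On the side of C3, N6-C3 at the transition state of the dimethoxyboryl member, 2.06 Å, is shorter than that bond at the transition state of the tert-butyl member, 2.22 Å.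

How evenly do the two new bonds develop? The synchronicity at the transition state of the tert-butyl member, 0.89, is smaller than that at the transition state of the dimethoxyboryl member, 0.97, and at the transition state of the dimethoxyboryl member, N6-C3 and C2-C7 are about equally far along. As for the position on the path, the transition state is early in both members. At the end of the step, the reaction energy in electronic energy between the separate, relaxed molecules of the two sides at ωB97M-V/def2-TZVP//B3LYP-D3(BJ)/def2-SVP in the gas phase for the dimethoxyboryl member, -56.3 kcal/mol, is higher than that for the tert-butyl member, -58.1 kcal/mol.

Does the N6-C3 distance at the transition state go along with the barrier here?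

In this pair the lower barrier in electronic energy above the separated molecules at ωB97M-V/def2-TZVP//B3LYP-D3(BJ)/def2-SVP in the gas phase goes with the shorter N6-C3 distance at the transition state.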